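Which groups sit at the reacting atoms of `C=[C:5]([C:9](N)=O)[CH2:2][N:8](C)O>>C=[C:5]=[CH2:2].C[N:8](O)[C:9](N)=O`? C5 is an alkene carbon: it holds a terminal methylene group by a double bond and carries the amide carbon C9, which bears a carbonyl oxygen and an amino group. C2 is a methylene group between C5 and N8, and N8 bears a methyl group and a hydroxyl group. The class of this step gathers steps that start from one molecule, drawn from two public data sets and recomputed alike, in each of which, as here, a carbon-nitrogen bond forms, a carbon-carbon bond breaks, a carbon-nitrogen bond breaks and a carbon-carbon single bond becomes a double bond. The class takes in which changing bonds share an atom and leaves out all else in a structure; in size the members go up to 10 non-hydrogen atoms.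

What are the molecules at the two ends? The reactant `C=C(CN(C)O)C(N)=O` is a primary acrylamide with a substituted aminomethyl group on its alpha carbon. It gives two molecules, the allene `C=C=C` and the urea `CN(O)C(N)=O`.

Which bonds change? The amide carbon parts from C5 as C9-C5 breaks. C2-N8 breaks as well, and N8-C9 forms, which carries the nitrogen from C2 over to C9. C2-C5 rises to a double bond. At the saddle point, C2, C5, C9 and N8 form a ring of four atoms.

What is new in the products? C5 stands between two double bonds, with C2 as a methylene end of the allene. N8 now bears C9 in place of C2, and C9 holds a nitrogen on each side of its carbonyl group.

Counted from the minimum at the reactant end of the path: electronic energies, gas phase, geometries from B3LYP-D3(BJ)/def2-SVP throughout.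

77.7 kcal/mol at M06-2X/def2-TZVP, 77.4 kcal/mol at ωB97M-V/def2-TZVP: this step's barrier moves by -0.3 kcal/mol between the two. The class's own record, 419 steps computed alike: a median move of +0.1 kcal/mol, eight of ten from -1.2 kcal/mol to +1.2 kcal/mol: this step lies inside that span. From M06-2X/def2-TZVP to ωB97M-V/def2-TZVP the class hardly moves in the median, by +0.1 kcal/mol; a next step of this class computed alike is best given the allowance: 1.3 kcal/mol around its barrier at M06-2X/def2-TZVP with the median added, which held for eight of ten or more of the counted steps. Left as it stands, this step's 77.7 kcal/mol at M06-2X/def2-TZVP lies 0.3 kcal/mol from its barrier at ωB97M-V/def2-TZVP; adding the median gives 77.8 kcal/mol and leaves 0.4 kcal/mol: within the allowance; here the barrier at M06-2X/def2-TZVP taken as it is lies nearer than the sum. This step is one of the 419 steps counted.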